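As drawn in `C[N:5]1[C:1](=[O:8])[C:3](=O)[C:6](Cl)=[C:7]1c1ccc(Cl)cc1>>C/[N:5]=[C:7](\c1ccc(Cl)cc1)[C:6](Cl)=[C:3]=O.[C-:1]#[O+:8]`, a methyl group sits on N5, a chlorine atom on C6 and a para-chlorophenyl group on C7. As drawn, from left to right, this step is a loss of carbon monoxide from a pyrrole-2,3-dione to an imidoylketene. The reactant is a five-membered ring made of N5, C1, C3, C6 and C7. C1 bears O8 and is bonded to N5 and C3; it is the amide carbon of the ring. C3 is a ketone carbon between C1 and C6. Two bonds break, N5-C1 and C1-C3, and both of them end at C1. C1 and O8 form the second product, carbon monoxide, drawn with a formal negative charge on C1 and a formal positive charge on O8, and C1-O8, a double bond in the reactant, is drawn there as a triple bond. The other four ring atoms make up the open chain of the imidoylketene, in the sequence N5, C7, C6, C3. In the reactant N5 has three neighbours, the methyl carbon, C1 and C7; in the imidoylketene it has two, the methyl carbon and C7. N5-C7 rises to a double bond, and N5 becomes an imine nitrogen with C7 as its imine carbon. C6-C7 drops to a single bond. C3-C6 rises to a double bond, and C3 becomes the ketene carbon, with one double bond to C6 and one to its oxygen. Neither the reactant nor the imidoylketene bears a formal charge. As its zero a barrier has the reactant at its lowest located minimum; the geometries are those optimised in the gas phase, and a solvent model enters by single-point energies on them; all barriers rest on electronic energies from B3LYP-D3(BJ)/def2-SVP. For this step the calculation gives a barrier of 50.6 kcal/mol in the gas phase and of 53.5 kcal/mol in a conductor-like polarizable continuum model of toluene: the change of medium shifts the barrier by +2.9 kcal/mol. Among the steps counted for the class, 245 in all, the median of the shifts is +2.8 kcal/mol, and +2.1 kcal/mol to +3.2 kcal/mol is the span of eight in ten; this step belongs to those counted and lies within that span. Where a further step of this class comes in, the barrier in the gas phase plus 2.8 kcal/mol serves as the estimate of the one in the conductor-like model of toluene, plus or minus 0.7 kcal/mol (so far does the span reach from its median); the margin is on the shift alone, not on how true the continuum model is. Carried out on this step, the rule gives 50.6 kcal/mol plus 2.8 kcal/mol, that is 53.4 kcal/mol; in the conductor-like model of toluene the calculation finds 53.5 kcal/mol; the two lie 0.1 kcal/mol apart, inside the margin; with nothing added the gap would be 2.9 kcal/mol.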